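`NC(=O)[C@H]1C[C@H:1]2[N:2]=[N:6][C@@H:7]1[CH:4]=[N:3]2`

The bonds at stake are C7-N6 and N2-C1, in this reaction: `NC(=O)[C@H]1C[C@H:1]2[N:2]=[N:6][C@@H:7]1[CH:4]=[N:3]2>>NC(=O)[C@H]1C[CH:1]=[N:3][CH:4]=[CH:7]1.[N:6]#[N:2]`. The step drawn here, read from left to right, is a retro-Diels-Alder loss of dinitrogen from the bicyclic adduct of an azine and an alkene.

The reactant, `NC(=O)[C@H]1C[C@@H:1]2[N:3]=[CH:4][C@H:7]1[N:6]=[N:2]2`, has two bridgehead carbons, C1 and C7, joined by three bridges of two atoms each. One bridge is N2 and N6, double-bonded to each other; a second is N3 and C4, also double-bonded; the third is a methylene carbon and a carbon bearing the carboxamide group. C1 bears one hydrogen and is bonded to N2, N3 and the methylene carbon. C7 bears one hydrogen and is bonded to N6, C4 and the carboxamide-bearing carbon. C7-N6 and N2-C1 break, and the drawing has no bond between atoms formerly unbonded. N6-N2 rises to a triple bond and departs as dinitrogen, `N#N`. C7-C4 rises to a double bond, C1-N3 rises to a double bond, and N3-C4 drops to a single bond. The other product, `NC(=O)[C@@H]1[CH:7]=[CH:4][N:3]=[CH:1]C1`, is a single ring of six atoms, five carbons and one nitrogen, carrying the carboxamide group. In it, C1 and C7 are the ends of a four-atom chain through N3 and C4.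

The comparison is of electronic energies in the gas phase; by reaction energy is meant the difference between the separate, relaxed molecules of the two sides; both levels are run on one set of geometries, from B3LYP-D3(BJ)/def2-SVP. This step's reaction energy reads -36.0 kcal/mol at B3LYP/def2-SVP and -31.1 kcal/mol at B3LYP-D3(BJ)/def2-SVP: a shift of +4.9 kcal/mol. Within the class, over 538 counted steps, shifts run from +4.8 kcal/mol to +5.9 kcal/mol in eight cases of ten, with a median of +5.4 kcal/mol; this step is among those counted and lies inside that span. As to a further step of the class, its reaction energy at B3LYP/def2-SVP plus 5.4 kcal/mol stands for the one at B3LYP-D3(BJ)/def2-SVP; 0.6 kcal/mol is the margin (how far that span reaches from its median); it is the shift's spread that the margin measures: how near either level comes to the true value is another matter. For this step the rule yields -36.0 kcal/mol plus 5.4 kcal/mol, that is -30.6 kcal/mol, where B3LYP-D3(BJ)/def2-SVP gives -31.1 kcal/mol, a gap of 0.5 kcal/mol, inside the margin.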